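The forecaster could see two drawn structures, the bonds that change between them, the level and the medium. It could see no energy, no length and no bond order. The reactant is `C[CH:6]([OH:4])C[N:7](C)[CH:3]=[O:10]` and the product is `CC(=O)CN(C)CO`.

What do the drawings demand? H6 sits on C6, the carbon that also bears a methyl group and the hydroxyl oxygen O4. H4 sits on O4. At the other end of the chain, beyond a methylene group and N7, stands the formyl carbon C3 with its oxygen O10. In the step C6-H6 breaks and C3-H6 forms. Likewise O4-H4 breaks and O10-H4 forms. C6-O4 rises to a double bond, and C3-O10 drops to a single bond. An alcohol becomes a ketone, and a formyl group on nitrogen becomes a hydroxymethyl group.

How high should the barrier be? The forecaster reasoned that H6 travels as a hydride while H4 travels as a proton, both in a single uncatalysed step. It argued that a hydride bridging two carbons kept apart by two intervening atoms should cost a great deal. It also thought that lone-pair donation from N7 would damp the electrophilicity of C3. The methyl group on C6 was expected to help only slightly.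

Where should the transition state lie? The forecaster judged that giving up the amide carbonyl would cost more than the new ketone returns, so that the saddle point should sit toward the product side. It therefore expected H6 to be more than midway across, with C6-H6 clearly stretched. It thought that the proton exchange between the oxygens would be the easier motion, so that O4-H4 should already be elongated.

Now the geometry. Six of the seven named atoms form a ring at the saddle point, and along the route the path has a single stage. On the carbon side, the optimised structures have C6-H6 measuring 1.11 Å at the reactant end of the path and C6-H6 measuring 1.40 Å at the transition state. The forecast of 1.38 Å for C6-H6 was 0.02 Å too short, which counts as a hit. The receiving carbon shows C3-H6 measuring 1.44 Å.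

The oxygen side comes next. The calculation finds O4-H4 measuring 0.98 Å at the reactant end of the path and O4-H4 measuring 1.32 Å at the transition state. About this bond, the forecast of 1.20 Å for O4-H4 was 0.12 Å too short, which counts as a hit. Toward the formyl oxygen, the same structure has O10-H4 measuring 1.12 Å.

How far have the bonds come? For the convention, charges are IAO charges and bond orders are Wiberg bond orders in the IAO basis, at B3LYP-D3(BJ)/def2-SVP. For the hydrogen moving between carbons, at the transition state, C6-H6 and C3-H6 are about equally far along. For the hydrogen moving between oxygens, O4-H4 and O10-H4 are about equally far along at the transition state. Over the whole set, the four forming and breaking bonds have made 55% of their change in bond order on average at the transition state. As to the position of the saddle point, the blind forecast that the transition state would be late does not hold: this is a central transition state.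

What does the climb cost? Throughout, barriers are counted from the minimum at the reactant end of the path; unless something else is named they are given in electronic energy, in the gas phase, at ωB97M-V/def2-TZVP//B3LYP-D3(BJ)/def2-SVP. The two ends of the path are separated by a reaction energy of 18.8 kcal/mol in electronic energy between the minima at the two ends of the path at ωB97M-V/def2-TZVP//B3LYP-D3(BJ)/def2-SVP in the gas phase. The saddle point stands at a barrier in electronic energy above the minimum at the reactant end of the path at ωB97M-V/def2-TZVP//B3LYP-D3(BJ)/def2-SVP in the gas phase that comes to 60.7 kcal/mol. The blind forecast of 42.0 kcal/mol for the barrier in electronic energy above the minimum at the reactant end of the path at ωB97M-V/def2-TZVP//B3LYP-D3(BJ)/def2-SVP in the gas phase was 18.7 kcal/mol too low.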